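On the ring of `CN1[CH2:9][C:1](Oc2ccccc2)=[C:5](C)[CH2:4]1`, C1 carries a phenoxy group and C5 carries a methyl group, and these two carbons share the one double bond of the five-membered ring. C9 and C4 are the two ring methylene carbons. Both are bonded to the ring nitrogen, which carries a methyl group of its own. C9 is also bonded to C1, the carbon with the phenoxy group, and C4 is also bonded to C5, the carbon with the methyl group. The reaction as drawn is `CN1[CH2:9][C:1](Oc2ccccc2)=[C:5](C)[CH2:4]1>>Cn1[cH:9][c:1](Oc2ccccc2)[c:5](C)[cH:4]1.[H][H]`. As drawn, from left to right, this step is a loss of dihydrogen from a five-membered ring (a 1,4-elimination across the ring).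

Each methylene carbon gives up one hydrogen, H9 from C9 and H4 from C4. The bonds H9-C9 and C4-H4 break, and H9-H4 forms, so the two hydrogens leave the ring as one molecule, `[H][H]`. Inside the ring, C9-C1 rises to a double bond, C5-C4 rises to a double bond, and C1-C5 drops to a single bond. The phenoxy group and the two methyl groups keep their bonds to the ring through the step. What is new in `Cn1[cH:9][c:1](Oc2ccccc2)[c:5](C)[cH:4]1` is a pyrrole ring with two double bonds, in which C9 and C4 each bear a single hydrogen.

Barriers from the reactant at its lowest located minimum, in electronic energy, in the gas phase, on geometries optimised at B3LYP-D3(BJ)/def2-SVP. This step's barrier reads 47.6 kcal/mol at B3LYP-D3(BJ)/def2-SVP and 48.5 kcal/mol at B3LYP-D3(BJ)/def2-TZVP, a move by +0.9 kcal/mol. Its class, 149 steps computed alike, has a median of +0.9 kcal/mol for that change, with eight of ten from +0.3 kcal/mol to +1.7 kcal/mol: this step lies inside that span. For a next step of this class computed alike: add the class's median to the barrier at B3LYP-D3(BJ)/def2-SVP and allow for 0.8 kcal/mol: so near the sum came to the barrier at B3LYP-D3(BJ)/def2-TZVP in eight of ten or more of these steps. On this step itself 47.6 kcal/mol with the median added gives 48.5 kcal/mol, 0.0 kcal/mol from the 48.5 kcal/mol at B3LYP-D3(BJ)/def2-TZVP: within that allowance.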